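A: In `COC(=O)C[C:3]#[N+:8][S-:4].CC(C)(C)[C:6]#[CH:9]>>COC(=O)C[c:3]1[n:8][s:4][cH:9][c:6]1C(C)(C)C`, which bonds have to be made and broken, and what stands on each side?

B: Two bonds form, C3-C6 and S4-C9, and no bond is drawn as breaking outright. The step drawn here, read from left to right, is a 1,3-dipolar cycloaddition of a nitrile sulfide to an alkyne. The left side holds two separate molecules. The nitrile sulfide carries a formal plus charge on N8 and a formal minus charge on S4, and its C3-N8 is drawn as a triple bond. At C3 sits a methylene group that leads on to a methyl ester. The alkyne is a terminal one, with its C6-C9 drawn triple as well; C6 bears a tert-butyl group and C9 bears a single hydrogen. The right side holds one neutral molecule, an isothiazole, whose five-membered ring is made up of C3, N8, S4, C9 and C6. The new bond C3-C6 joins the carbon with the ester side chain to the carbon with the tert-butyl group. The new bond S4-C9 joins the sulfur to the alkyne carbon with the hydrogen. C3-N8 and C6-C9 are ring bonds of the product and are no longer drawn triple, and the product shows neither of the formal charges.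

A single level serves throughout, B3LYP-D3(BJ)/def2-SVP in the gas phase, for geometries and harmonic frequencies too; each reaction energy is the difference between the separate, relaxed molecules of the two sides: what the product side has, less what the reactant side has; the class is one in which two molecules become one. A correction of +4.7 kcal/mol leads from this step's reaction energy of -80.7 kcal/mol in electronic energy to -76.0 kcal/mol with zero-point energy. Every vibration keeps some energy even at absolute zero, its zero-point energy; two molecules end as one, so free motion has turned into further vibrations, and the product side holds more zero-point energy. Over all 22,029 computed steps in which two molecules become one, whatever their class, none larger than 28 non-hydrogen atoms, +4.5 kcal/mol is the median correction, and from +3.4 kcal/mol to +5.6 kcal/mol lie four in five; without a class to go by, the estimate is the electronic reaction energy plus 4.5 kcal/mol, give or take 1.1 kcal/mol. That count is mostly of cycloadditions, though, and a whole class of any kind can lie outside its margin. Narrowed to this class (396 counted steps) the median correction is +4.1 kcal/mol and four in five fall between +3.6 kcal/mol and +4.8 kcal/mol; this step's own correction lies inside that range. On a further step of the class the estimate of the reaction energy with zero-point energy is its electronic reaction energy plus 4.1 kcal/mol, give or take 0.7 kcal/mol, that range's farthest reach from its median; a margin here is on the correction alone, not on the reaction energy's own accuracy. For this step the coarser estimate is -76.2 kcal/mol, the computed value -76.0 kcal/mol: 0.2 kcal/mol away, inside the coarser rule's margin of 1.1 kcal/mol. With the class's median instead, -80.7 kcal/mol plus 4.1 kcal/mol makes -76.6 kcal/mol, 0.6 kcal/mol away from the computed -76.0 kcal/mol, inside the class's margin of 0.7 kcal/mol; on this step the rule by the count of molecules is the closer of the two.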